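Notes on one change in an azide cycloaddition. The reaction as drawn for the (methoxycarbonyl)methyl member: `COC(=O)[N:1]=[N+:8]=[N-:4].COC(=O)C[C:5](C)=[CH2:7]>>COC(=O)C[C@@:5]1(C)[N:4]=[N:8][N:1](C(=O)OC)[CH2:7]1`. The azide `COC(=O)[N:1]=[N+:8]=[N-:4]` is common to both members, with the methoxycarbonyl group on N1, and N1 is the nitrogen that ends up bonded to the methylene end C7. The terminal nitrogen N4 goes to C5, the alkene carbon that also carries a methyl group. Two bonds form, N1-C7 and N4-C5, and a ring of five atoms closes. The one change sits on C5, an atom that gains a bond: the (methoxycarbonyl)methyl member has `[CH2:7]=[C:5](C)CC(=O)OC`, with a methylene between C5 and the ester group, and the phenoxy member has `[CH2:7]=[C:5](C)Oc1ccccc1`, with the phenoxy oxygen bonded straight to C5.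

The forecaster reasoned that the ester group on N1 would make the azide an electrophilic dipole. It reasoned that the barrier would then depend mainly on how electron-rich the alkene would be. The forecaster judged that the (methoxycarbonyl)methyl group would leave the occupied orbital of its alkene unraised. The forecaster expected the phenoxy oxygen to feed a lone pair into the double bond and to shrink the gap to the empty orbital of the azide. The forecaster expected the phenoxy member to have the lower barrier, and it guessed a figure for the gap between the two.

Energies are given in electronic energy at ωB97M-V/def2-TZVP//B3LYP-D3(BJ)/def2-SVP in the gas phase and a barrier is counted from the separated molecules, unless something else is named. On the ordering of the two members: the blind forecast that the phenoxy member would have the lower barrier does not hold: the barrier in electronic energy above the separated molecules at ωB97M-V/def2-TZVP//B3LYP-D3(BJ)/def2-SVP in the gas phase for the (methoxycarbonyl)methyl member, 21.6 kcal/mol, is lower than that for the phenoxy member, 23.8 kcal/mol. The blind forecast of 2.0 kcal/mol for the gap by which the phenoxy member would lie below the other, both barriers taken in electronic energy above the separated molecules at ωB97M-V/def2-TZVP//B3LYP-D3(BJ)/def2-SVP in the gas phase, came out 4.2 kcal/mol too large. In the calculation, the barrier in electronic energy above the separated molecules at ωB97M-V/def2-TZVP//B3LYP-D3(BJ)/def2-SVP in the gas phase of the phenoxy member lies 2.2 kcal/mol above that of the (methoxycarbonyl)methyl member. The geometry step of the calculation adds that the barrier in electronic energy above the separated molecules at B3LYP-D3(BJ)/def2-SVP in the gas phase for the phenoxy member, 15.6 kcal/mol, is higher than that for the (methoxycarbonyl)methyl member, 14.1 kcal/mol.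

Now each transition state, bond by bond. The bond orders are of Wiberg's kind, in the IAO basis and the charges are IAO charges, at B3LYP-D3(BJ)/def2-SVP. The changed group stands on C5. The bond to ask about at that carbon is N4-C5. The two members are about the same in the N4-C5 distance and the charge on N1, all at the transition state. The next bond to ask about is N1-C7, at the alkene carbon next to C5. Side by side, N1-C7 at the transition state of the phenoxy member, 2.10 Å, is shorter than that bond at the transition state of the (methoxycarbonyl)methyl member, 2.17 Å. Within the (methoxycarbonyl)methyl member, N1-C7 at the transition state of the (methoxycarbonyl)methyl member, 2.17 Å, and N4-C5, 2.17 Å, are about the same. Turning to the phenoxy member alone, N1-C7 at the transition state of the phenoxy member, 2.10 Å, is shorter than N4-C5, 2.19 Å. At the transition state of the phenoxy member, N1-C7 and N4-C5 are about equally far along. The transition state is early in both members. With the ring closed at the end of the step, the reaction energy in electronic energy between the separate, relaxed molecules of the two sides at ωB97M-V/def2-TZVP//B3LYP-D3(BJ)/def2-SVP in the gas phase for the phenoxy member, -29.7 kcal/mol, is higher than that for the (methoxycarbonyl)methyl member, -33.8 kcal/mol.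

Back to the reacting atoms, starting at the carbon that bears the group: the charge on C5 at the transition state of the phenoxy member, 0.21 e, is more positive than that at the transition state of the (methoxycarbonyl)methyl member, 0.03 e. At N4, the nitrogen bonding to C5, the charge on N4 at the transition state of the (methoxycarbonyl)methyl member, -0.13 e, is more positive than that at the transition state of the phenoxy member, -0.16 e. At C7, the methylene end, the charge on C7 at the transition state of the (methoxycarbonyl)methyl member, -0.23 e, is more positive than that at the transition state of the phenoxy member, -0.28 e.

Does the charge on C7 go along with the barrier here?

In this pair the lower barrier in electronic energy above the separated molecules at ωB97M-V/def2-TZVP//B3LYP-D3(BJ)/def2-SVP in the gas phase goes with the less negative charge on C7 at the transition state.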